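The groups on and next to the reacting atoms can be read straight from the drawing of the reaction, `C/[C:3](C1CC1)=[S+:1]\[O-:5].FC(F)(F)[C:2]#[CH:8]>>C[C@:3]1(C2CC2)[S:1][O:5][C:2](C(F)(F)F)=[CH:8]1`. In `C/[C:3](=[S+:1]\[O-:5])C1CC1` the reacting chain runs C3, S1, O5, with sulfur in the middle, a carbon at one end and an oxygen at the other. C3 bears a methyl group and a cyclopropyl group and is double-bonded to S1. O5 is terminal and is attached to S1 alone. The drawing places a formal positive charge on S1 and a formal negative charge on O5. In `[CH:8]#[C:2]C(F)(F)F` the two ends of the triple bond differ: C2 bears the trifluoromethyl group, while C8 bears a hydrogen.

The two ends of the chain can meet the two ends of the triple bond in two ways, and the drawing shows one of them: the carbon end goes to the hydrogen-bearing C8, and the oxygen end goes to C2, the carbon with the trifluoromethyl group. Two bonds form, C3-C8 and O5-C2. In the same step, C3-S1 drops to a single bond and C8-C2 drops to a double bond.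

The product `C[C@@:3]1(C2CC2)[CH:8]=[C:2](C(F)(F)F)[O:5][S:1]1` contains a ring of five atoms, which runs from C3 to S1, on to O5, C2 and C8, and closes back at C3. The formal charges of the chain are gone from this drawing. C3 now carries four different substituents, the methyl group, the cyclopropyl group, S1 and C8, and it is drawn with one configuration. The trifluoromethyl group remains on C2, and the hydrogen remains on C8. At the saddle point, the reacting atoms form a ring of five atoms.

Energies are electronic, at B3LYP-D3(BJ)/def2-SVP; the barrier is counted from the complex of the two partners; each number in a solvent rests on single points at the gas-phase geometries and is set against the gas phase; 0.5 kcal/mol or less counts as about the same. The calculation finds a barrier of 17.0 kcal/mol in the gas phase. The conductor-like model raises the barrier by 1.3 kcal/mol in acetonitrile and raises it by 0.7 kcal/mol in toluene. SMD raises the barrier by 0.6 kcal/mol in acetonitrile and raises it by 0.1 kcal/mol in toluene: the second counts as about the same as in the gas phase. Between the conductor-like model and SMD the barrier differs most for acetonitrile: by 0.7 kcal/mol, SMD's being the lower. By charge is meant the IAO charge. The labelled atoms are C3, S1 and O5 of the chain and C2 and C8 of the triple bond, and the bonds that change at them are C3-C8 and O5-C2, which form, C3-S1, which drops to a single bond, and C8-C2, which drops to a double bond. The labelled atoms bear 0.39 e less charge, whatever its sign, at the transition state than at the reactant end of the path. Of every 100 steps computed alike whose labelled atoms bear over 0.10 e less charge, signs aside, at the transition state, acetonitrile in the conductor-like model lowers the barrier in 31, leaves it about the same in 38 and raises it in 31: this step is one of the 31 with the higher barrier; in SMD acetonitrile raises this step's barrier.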